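I start with what is drawn. The alkene is `CS/[CH:7]=[CH:10]/C`. C7 carries a methylthio group and a hydrogen. C10 carries a methyl group and a hydrogen. The methylthio and methyl groups lie across the double bond from each other. The other molecule is the peracid `C[C:3](=[O:5])[O:4][OH:9]`. In it C3 bears a methyl group, the carbonyl oxygen O5 and the oxygen O4. O4 is bonded to O9, and O9 bears H9.

Now the products. They are `CS[C@@H:7]1[C@@H:10](C)[O:9]1` and `C[C:3]([OH:5])=[O:4]`. O9 ends up in a three-membered ring with two carbons. H9 ends up on O5. I commit to the list of changes. C10-O9 forms. C7-O9 forms. H9-O5 forms. O9-H9 breaks. O9-O4 breaks. Two of these concern the hydrogen shift; the other three concern the oxygen that is handed over.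

What would one expect from the structures alone? The forecaster reasoned that sulfur on C7 donates into the double bond, so that the oxygen should attach easily and the barrier should come out lowered against a plain alkene. The forecaster reasoned that a strongly exothermic step on such an alkene should have an early transition state. The forecaster pictured H9 as already leaning toward O5 in the peracid, so that the H9-O5 contact would tighten from the start. It reasoned that O9-H9 would stay intact until the oxygen-oxygen bond had gone, so that H9-O5 would change before O9-H9. The forecaster concluded that oxygen transfer would come first and the hydrogen shift afterwards, and that the path would therefore run in two stages through one transition state.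

Now I walk the path. I need conventions before any value. For the energies, the level is B3LYP-D3(BJ)/def2-SVP in the gas phase and the energies are given in electronic energy, unless something else is named; a barrier is counted from the complex of the two partners. For the bonds, bond orders are Wiberg bond orders in the IAO basis.

I look at the reactant end and ask where O9 stands relative to the two carbons and to O4. 3% into the stretch of the path in which the bonds change, the electronic energy at B3LYP-D3(BJ)/def2-SVP in the gas phase stands at 9.6 kcal/mol above the complex of the two partners; C10-O9 is 2.30 Å long (bond order 0.08), C7-O9 is 2.62 Å long (0.05), H9-O5 is 1.77 Å long (0.09), O9-H9 is 0.99 Å long (0.76), O9-O4 is 1.55 Å long (0.85).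

Next I want the top of the profile. In the calculation, the transition state lies at 23% of the stretch of the path in which the bonds change. I move on to a point close to it and look at the same five bonds, the two carbon-oxygen contacts above all. 26% into the stretch of the path in which the bonds change, the electronic energy at B3LYP-D3(BJ)/def2-SVP in the gas phase stands at 15.2 kcal/mol above the complex of the two partners; C10-O9 is 1.96 Å long (bond order 0.38), C7-O9 is 2.38 Å long (0.16), H9-O5 is 1.70 Å long (0.12), O9-H9 is 1.00 Å long (0.74), O9-O4 is 1.85 Å long (0.47).

How high is the climb? The path's own level yields a barrier in electronic energy above the complex of the two partners at B3LYP-D3(BJ)/def2-SVP in the gas phase that comes to 15.4 kcal/mol. A single-point energy on the same geometries yields a barrier in electronic energy above the complex of the two partners at ωB97M-V/def2-TZVP//B3LYP-D3(BJ)/def2-SVP in the gas phase that comes to 25.7 kcal/mol. On the height of the climb, the blind forecast of 12.0 kcal/mol for the barrier in electronic energy above the complex of the two partners at B3LYP-D3(BJ)/def2-SVP in the gas phase was 3.4 kcal/mol too low. Regarding the location of the saddle point: the blind forecast that the transition state would be early holds: judged by how far the bond changes have come, the transition state is early.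

Now the sequence. I take the two ring bonds. Along the path C10-O9 changes before C7-O9. I pin this down with the halfway marks: C10-O9 is half changed at 30% of the stretch of the path in which the bonds change, and C7-O9 is half changed at 78% of that stretch. Then the peroxide bond against the hydrogen. Along the path O9-H9 lags behind O9-O4. The two bonds to H9 remain. The blind forecast that H9-O5 would change before O9-H9 along the path does not hold: along the path H9-O5 and O9-H9 change together. One question is left, the overall form of the profile, and here the forecast that the path would run in two stages holds: the path runs in two stages through a single transition state, with no minimum between them.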